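`C/[CH:7]=[CH:3]\[C:5](N)(N)[C:6](=O)O`

Four atoms, C3, C5, C6 and C7, make up the ring in which the bonds change at the saddle point of `C/[CH:7]=[CH:3]\[C:5](N)(N)[C:6](=O)O>>C[C@@H:7]([C:6](=O)O)[CH:3]=[C:5](N)N`. In this step, as in every member of its class, a carbon-carbon bond forms, a carbon-carbon bond breaks, a carbon-carbon single bond becomes a double bond and a carbon-carbon double bond becomes a single bond; the members are steps that start from one molecule, all from two public data sets and recomputed here. The class takes in which changing bonds share an atom and leaves out all else in a structure; in size the members go up to 10 non-hydrogen atoms.

The reactant is an open-chain carboxylic acid with no ring as drawn. C7, C3 and C5 form a chain of three carbons, with a double bond between C7 and C3 and a single bond between C3 and C5. The double bond is drawn cis: the methyl group on C7 and the carbon C5 on C3 stand on the same side of it. C7 and C3 each carry one hydrogen. C5 carries no hydrogen; it bears two amino groups, C3 and the acid carbon C6. C6 has its carbonyl oxygen and its hydroxyl oxygen, and its one bond to the carbon chain runs to C5.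

The C5-C6 bond breaks. The new bond C6-C7 forms at the alkene carbon that carries the methyl group. C3-C7 drops to a single bond, and C5-C3 rises to a double bond. What is new in the product is a stereocentre at C7, drawn as one enantiomer, which now bears the acid group, the methyl group, a hydrogen and C3, and a double bond from C3 to C5, whose two amino groups now stand on an alkene carbon.

The two barriers are taken from the minimum at the reactant end of the path; one level serves throughout, B3LYP-D3(BJ)/def2-SVP, for geometries and harmonic frequencies too; free energies are for an ideal gas at 1 atm, 298.15 K; in this class one molecule passes through the saddle point. A free energy of activation holds more than the electronic barrier: the changes in zero-point energy and thermal enthalpy, and the entropy change times minus the temperature. This step's barrier is 56.4 kcal/mol in electronic energy and 54.2 kcal/mol in free energy: a correction of -2.2 kcal/mol. 812 steps of the class are counted: their median correction is -2.1 kcal/mol, and four of five run from -3.8 kcal/mol to -0.1 kcal/mol; this step's correction lies inside that range. An estimate for a further step of the class: its electronic barrier with 2.1 kcal/mol taken off, give or take 2.0 kcal/mol; at least four counted steps in five bear that out. On this step the rule predicts 54.3 kcal/mol, the calculation finds 54.2 kcal/mol, 0.1 kcal/mol away, inside the margin. With the geometries unchanged, a better level, ωB97M-V/def2-TZVP, gives this step an electronic barrier of 64.7 kcal/mol.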